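The bonds to make and break can be read off the atom labels in `CC[C:9]1(CC)[N:8]=[N:3][CH2:4][S:6]1>>CC[C-:9](CC)[S+:6]=[CH2:4].[N:8]#[N:3]`.

As drawn, from left to right, this step is a loss of dinitrogen from a 2,5-dihydro-1,3,4-thiadiazole to a reactive thiocarbonyl ylide, which goes on to a thiirane in the Barton-Kellogg olefination.

C4-N3 and N8-C9 are the two bonds that break, and no bond forms between atoms that were apart. The starting molecule is a five-membered ring of one sulfur atom, two nitrogen atoms and two carbon atoms, with a nitrogen-nitrogen double bond in it. C9 carries two ethyl groups, and C4 is a methylene carbon. With C4-N3 and N8-C9 gone, N3 and N8 come away from the ring as one molecule, dinitrogen, and the N3-N8 bond rises to a triple bond. The other product is an open chain that holds C4, S6, C9 and the two ethyl groups. In it the C4-S6 bond rises to a double bond, and S6 carries a formal positive charge. C9 has lost its bond to N8 and carries a formal negative charge. The reactant has no formal charges; the two charges on the open chain cancel, so that molecule is neutral overall.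

Geometries, harmonic frequencies and energies are all computed at B3LYP-D3(BJ)/def2-SVP in the gas phase; in this class one molecule becomes two; for both reaction energies the reactant side's energy is taken off the product side's: a difference between the separate, relaxed molecules of the two sides; 298.15 K, every species an ideal gas at 1 atm. This step has an electronic reaction energy of 14.7 kcal/mol; in free energy it stands at -0.9 kcal/mol: a correction of -15.6 kcal/mol. The entropy term alone comes to -12.3 kcal/mol: two molecules move and turn freely where one did, and what was vibration is now free motion; the rest of the correction, -3.3 kcal/mol, is zero-point energy and thermal enthalpy. Whatever the class, over 8,144 computed steps in which one molecule becomes two, the largest with 24 non-hydrogen atoms, around a median of -15.1 kcal/mol, four in five of the corrections lie from -17.1 kcal/mol to -13.3 kcal/mol; without a class to go by, the estimate is the electronic reaction energy less 15.1 kcal/mol, give or take 2.0 kcal/mol. That margin comes from the steps counted, most of which lose a small molecule, and does not hold for every class: many steps that split a molecule take off about 18 kcal/mol. Set apart as this class, 31 counted steps show a median correction of -15.2 kcal/mol, with -16.4 kcal/mol to -14.6 kcal/mol for four in five; the step told here stands inside that range. Knowing the class sharpens the estimate: take 15.2 kcal/mol off the electronic reaction energy of a further step to reach the one in free energy, margin 1.2 kcal/mol (how far that range reaches from its median); the two margins come from how far the corrections scatter; the error of the level itself is in neither. On this step the coarser rule gives -0.4 kcal/mol against -0.9 kcal/mol computed: 0.5 kcal/mol apart, inside the coarser rule's margin of 2.0 kcal/mol. The class's rule, worked likewise: 14.7 kcal/mol less 15.2 kcal/mol gives -0.5 kcal/mol, 0.4 kcal/mol from the computed -0.9 kcal/mol, inside the class's margin of 1.2 kcal/mol; here the class's rule comes nearer. B3LYP-D3(BJ)/def2-SVP puts this step's electronic reaction energy too high: on the same geometries ωB97M-V/def2-TZVP gives +8.7 kcal/mol.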